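Let us start with what is on the board. The reactant is `C=C(/C=C\C)c1ccc(Br)cc1`, with labels `Brc1ccc([C:3](=[CH2:1])/[CH:9]=[CH:6]\[CH3:5])cc1`. C3 carries the bromophenyl ring and is doubly bonded to the terminal methylene carbon C1. C3 is also joined to C9, and C9 is doubly bonded to C6, which bears the methyl carbon C5. H5 is one of the hydrogens on C5. The bromine sits on the ring carbon opposite the one attached to C3. The product is `[CH2:5]=[CH:6]/[CH:9]=[C:3](\[CH3:1])c1ccc(Br)cc1`. Reading one drawing against the other, H5-C5 breaks and H5-C1 forms. C5-C6 rises to a double bond and C9-C3 rises to a double bond. C6-C9 drops to a single bond and C3-C1 drops to a single bond. So a methyl group disappears at one end of the chain and a new one appears at the other, now on the carbon that holds the ring.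

What would we say with only these drawings? The forecaster pictured the hydrogen bridging the two chain ends in one cyclic event, and it expected no intermediate and no separation of charge. That is how it came to expect a path in a single stage. The forecaster reasoned that reactant and product are both aryl-substituted dienes with one methyl group, so the energy change should be small. With such a level profile the hydrogen was expected to stand about midway between its two carbons at the top, and the two bonds to H5 should change together. On the height, the forecaster argued that such a shift would be costly, because a bond from carbon to hydrogen must be stretched and the chain ends must come near each other. The forecaster thought that the aryl group might ease this somewhat by spreading out the developing electron density, and that the bromine would be too remote to count.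

Now we walk along the path, and two conventions come with us. On the energies, what follows is electronic energy at B3LYP-D3(BJ)/def2-SVP in the gas phase wherever nothing else is named, with each barrier counted from the minimum at the reactant end of the path. On the bonds, by bond order is meant the Wiberg bond order in the IAO basis, by charge the IAO charge.

We begin near the reactant end and look at where H5 stands between its two carbons: 3% into the stretch of the path in which the bonds change, the electronic energy at B3LYP-D3(BJ)/def2-SVP in the gas phase stands at 13.0 kcal/mol above the minimum at the reactant end of the path; H5-C1 is 2.02 Å long (bond order 0.05), H5-C5 is 1.11 Å long (0.90).

Next we go to the top of the profile. There the calculation finds a barrier of 32.2 kcal/mol in electronic energy above the minimum at the reactant end of the path at B3LYP-D3(BJ)/def2-SVP in the gas phase. On the same geometries, the second method gives a barrier of 36.9 kcal/mol in electronic energy above the minimum at the reactant end of the path at ωB97M-V/def2-TZVP//B3LYP-D3(BJ)/def2-SVP in the gas phase. As for the height, the blind forecast of 33.0 kcal/mol for the barrier in electronic energy above the minimum at the reactant end of the path at B3LYP-D3(BJ)/def2-SVP in the gas phase lies 0.8 kcal/mol over the calculated value and counts as a hit.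

Where on the path is this summit? The transition state lies at 49% of the stretch of the path in which the bonds change. On its position, the blind forecast that the transition state would be central holds: judged by how far the bond changes have come, the transition state is central.

How do the two bonds to H5 stand at that place? At the transition state, H5-C5 and H5-C1 are about equally far along. The sequence: the blind forecast that the two bonds would change together along the path is left without a verdict here.

We carry on toward the product end and look again at H5 and its two carbons: 95% into the stretch of the path in which the bonds change, the electronic energy at B3LYP-D3(BJ)/def2-SVP in the gas phase stands at 14.1 kcal/mol above the minimum at the reactant end of the path; H5-C1 is 1.11 Å long (bond order 0.89), H5-C5 is 2.00 Å long (0.06).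

What remains is the shape of the whole walk. The blind forecast that the path would run in one stage holds: along the path the bonds change in one stage.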